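`CCO[C@@H:6]1[C:1](=O)[CH:3]=[C:2]1OC>>CCO/[CH:6]=[C:2](/OC)[CH:3]=[C:1]=O`

`CO[C:2]1=[CH:3][C:1](=O)[C@@H:6]1CC#N>>CO/[C:2]([CH:3]=[C:1]=O)=[CH:6]/CC#N`

Taken from left to right as drawn, each of the two reactions is an electrocyclic ring opening of a cyclobutenone to a vinylketene.

The two reactions differ in one group, the substituent on C6: the ethoxy member carries an ethoxy group there, attached through its oxygen, and the cyanomethyl member carries a cyanomethyl group, attached through its methylene carbon. On the left-hand side of each reaction stands a four-membered carbon ring, made up of C1, C3, C2 and C6. In this ring, C1 is a carbonyl carbon bonded to C3 and C6, C3 and C2 share the double bond, and C6 is a saturated carbon bonded to C1 and C2. On the right-hand side of each reaction stands an open chain, in which the four carbons run in the sequence C6, C2, C3, C1 and end in the oxygen on C1. The C1-C6 bond is gone, and the ring with it. C2-C6 rises to a double bond, C1-C3 rises to a double bond, and C3-C2 drops to a single bond. The right-hand side has no bond between atoms that are unbonded on the left. The changed group sits directly on C6 on both sides: on the left, on the ring carbon whose bond to C1 breaks; on the right, on one end of the C2-C6 double bond.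

What is compared throughout is the electronic reaction energy in the gas phase; the structures of reactants and products were optimised once, at B3LYP-D3(BJ)/def2-SVP, and both levels use them; a reaction energy is, for both members, the difference between the reactant and the product, each at its lowest located minimum, left-hand side subtracted from right-hand side; which member has the lower, that is the more negative, reaction energy is said only for differences above 1.0 kcal/mol. At B3LYP/def2-SVP, 1.0 kcal/mol is computed as the reaction energy of the ethoxy member, 2.1 kcal/mol as that of the cyanomethyl member: the ethoxy member is lower in reaction energy by 1.1 kcal/mol. The reaction energies at B3LYP-D3(BJ)/def2-SVP are 0.3 kcal/mol (the ethoxy member) and 2.2 kcal/mol (the cyanomethyl member): the ethoxy member is lower in reaction energy by 1.9 kcal/mol. The cyanomethyl member's reaction energy less the ethoxy member's equals the energy of an exchange on paper, in which the cyanomethyl member's reaction runs forwards and the ethoxy member's backwards. The step from B3LYP/def2-SVP to B3LYP-D3(BJ)/def2-SVP changes the reaction energy of the ethoxy member by -0.7 kcal/mol and that of the cyanomethyl member by +0.1 kcal/mol; the difference reads +1.1 kcal/mol at B3LYP/def2-SVP and +1.9 kcal/mol at B3LYP-D3(BJ)/def2-SVP and so changes by 0.8 kcal/mol. For this class the count runs over 350 pairs, which draw on 307 reactions: the median sizes are 0.6 kcal/mol for the shift of a reaction energy and 0.4 kcal/mol for the change of a difference; in eight pairs out of ten the change stays at 0.8 kcal/mol or less; ranking is possible at B3LYP/def2-SVP for 253 pairs: at B3LYP-D3(BJ)/def2-SVP the ranking comes out the same in 238, opposite in none, too close to call in 15; this pair is one of the pairs counted for the class. Given a further pair from this class, take the difference as it stands at B3LYP/def2-SVP and use that value at B3LYP-D3(BJ)/def2-SVP: eight pairs out of ten stay within 0.8 kcal/mol; the ranking is kept in 238 of 253 ranked pairs; for a single reaction energy the median shift is 0.6 kcal/mol: above a difference's 0.4 kcal/mol, yet under twice that; agreement between the two settings is counted; the accuracy of either level is a separate matter. The rule, applied to this pair, misses by 0.8 kcal/mol, within the 0.8 kcal/mol allowed; at B3LYP/def2-SVP as at B3LYP-D3(BJ)/def2-SVP, the lower reaction energy belongs to the ethoxy member.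

How often such an estimate holds was counted on some computed cases of the class; for further cases it may hold less often.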